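`CC(=O)c1ccc([C@@H:9]([CH3:5])[O:7][CH:8]=[O:2])cc1>>CC(=O)c1ccc([CH:9]=[CH2:5])cc1.[O:7]=[CH:8][OH:2]`

`Fc1ccccc1[C@@H:9]([CH3:5])[O:7][CH:8]=[O:2]>>Fc1ccccc1[CH:9]=[CH2:5].[O:7]=[CH:8][OH:2]`

Each of the two reactions drawn here, read from left to right, is an ester pyrolysis (syn elimination of an acid from a carboxylic or carbonic ester).

The single change between the two structures is the ring on C9: a phenyl ring with an acetyl group in the 4-acetylphenyl member, a phenyl ring with a fluorine atom in the 2-fluorophenyl member. Each molecule is a formate ester of a secondary benzylic alcohol. C9 carries one hydrogen, the methyl carbon C5, the ester oxygen O7 and the ring; O7 is joined to the formyl carbon C8, which carries the carbonyl oxygen O2. In both reactions O2 takes H5 from the methyl group: H5-O2 forms, H5-C5 breaks, and C9-O7 breaks. C5-C9 rises to a double bond, O7-C8 rises to a double bond, and C8-O2 drops to a single bond. At the transition state the reacting atoms H5, C5, C9, O7, C8 and O2 form a ring of six atoms. The ring that varies is bonded directly to C9, a reacting atom. Its substituent stands on no reacting atom: the acetyl group is on the ring carbon opposite the one bearing C9, the fluorine atom on the ring carbon next to that one. The products are formic acid and a styrene that keeps the ring of its member.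

Both media use one set of geometries, optimised in the gas phase; the barriers are given in electronic energy, all of them at B3LYP-D3(BJ)/def2-SVP; which barrier is the lower is said only for gaps over 1.0 kcal/mol; either member's barrier starts from the reactant at its lowest located minimum.

In the gas phase, the 4-acetylphenyl member has a barrier of 43.8 kcal/mol and the 2-fluorophenyl member one of 43.5 kcal/mol: 0.3 kcal/mol apart, and so too close to call.

The 4-acetylphenyl member comes to a barrier of 42.4 kcal/mol in a conductor-like polarizable continuum model of acetonitrile, the 2-fluorophenyl member to one of 40.8 kcal/mol: the two lie 1.6 kcal/mol apart, and the 2-fluorophenyl member has the lower barrier.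

With the change of medium the 4-acetylphenyl member's barrier moves by -1.4 kcal/mol and the 2-fluorophenyl member's by -2.7 kcal/mol; the gap, the 2-fluorophenyl member's barrier less the 4-acetylphenyl member's, goes from -0.3 kcal/mol to -1.6 kcal/mol: a move of 1.3 kcal/mol.

Across 157 counted pairs of 169 reactions in this class, a barrier's move has a median size of 0.6 kcal/mol, a gap's move one of 0.6 kcal/mol, and eight of ten gaps move by no more than 1.4 kcal/mol; among the 105 pairs with a called gap in the gas phase the order is the same in the conductor-like model of acetonitrile for 99, the other way round for none and too close to call for 6; this pair is among those counted.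

If a further pair of this class is in question, the gap in the gas phase stands for the gap in the conductor-like model of acetonitrile, give or take 1.4 kcal/mol in eight cases of ten; a barrier's own median move, 0.6 kcal/mol, does not exceed a gap's 0.6 kcal/mol; these numbers are on the change of medium alone, not on how true the continuum model is.

The gap of this pair moves by 1.3 kcal/mol, which lies within the 1.4 kcal/mol that covers eight cases of ten; and an order that cannot be called in the gas phase is called in the conductor-like model of acetonitrile: the lower barrier is the 2-fluorophenyl member's.

How often such an estimate holds was counted on some computed cases of the class; for further cases it may hold less often.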